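`[CH:7]#[N+:4][NH-:9].COC(=O)[C:8](NC(C)=O)=[CH2:5]`

Two bonds have to be made: C7-C8 forms, and N9-C5 forms. No bond between the reacting atoms breaks outright. The partners are `[CH:7]#[N+:4][NH-:9]`, a chain of three atoms with C7 at one end and N9 at the other, and `COC(=O)[C:8](NC(C)=O)=[CH2:5]`, whose alkene carbon C8 bears both the ester group and the acetamido group while C5 is a plain methylene end.

What becomes of the multiple bonds? As drawn, C7-N4 drops to a double bond and C8-C5 drops to a single bond. The product `COC(=O)[C@:8]1(NC(C)=O)[CH:7]=[N:4][NH:9][CH2:5]1` holds a ring of five members in which C8 has become a stereocentre carrying four different groups.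

What does the saddle point look like? There the reacting atoms C7, N4, N9, C5 and C8 form a ring of five atoms, with the ester carbonyl group and the C8-C5 double bond in the arrangement called s-trans. This structure and the minima on both sides of it were optimised at B3LYP-D3(BJ)/def2-SVP in the gas phase, and all other levels below are single points on those geometries.

How high is the barrier at the level of the geometry? A convention comes before any energy: what follows is electronic energy at B3LYP-D3(BJ)/def2-SVP in the gas phase wherever nothing else is named, with each barrier counted from the separated molecules. For the approach of the two molecules the calculation finds a barrier of 1.4 kcal/mol in electronic energy above the separated molecules at B3LYP-D3(BJ)/def2-SVP in the gas phase. Closing the ring comes with a reaction energy of -54.7 kcal/mol in electronic energy between the separate, relaxed molecules of the two sides at B3LYP-D3(BJ)/def2-SVP in the gas phase.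

What does the other level with this name and a different basis set say? On those geometries it yields a barrier of 7.9 kcal/mol in electronic energy above the separated molecules at B3LYP/6-31G(d)//B3LYP-D3(BJ)/def2-SVP in the gas phase. As for the difference, set against B3LYP-D3(BJ)/def2-SVP, B3LYP/6-31G(d)//B3LYP-D3(BJ)/def2-SVP raises the barrier, counted from the separated molecules, by 6.4 kcal/mol, both in electronic energy in the gas phase. On the product side this level has a reaction energy of -49.2 kcal/mol in electronic energy between the separate, relaxed molecules of the two sides at B3LYP/6-31G(d)//B3LYP-D3(BJ)/def2-SVP in the gas phase.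

And with the triple-zeta basis set? Here the result is a barrier of 4.7 kcal/mol in electronic energy above the separated molecules at B3LYP-D3(BJ)/def2-TZVP//B3LYP-D3(BJ)/def2-SVP in the gas phase. Set against B3LYP-D3(BJ)/def2-SVP, B3LYP-D3(BJ)/def2-TZVP//B3LYP-D3(BJ)/def2-SVP raises the barrier, counted from the separated molecules, by 3.2 kcal/mol, both in electronic energy in the gas phase. The ring closure is assigned a reaction energy of -48.9 kcal/mol in electronic energy between the separate, relaxed molecules of the two sides at B3LYP-D3(BJ)/def2-TZVP//B3LYP-D3(BJ)/def2-SVP in the gas phase.

What comes out once the next family of levels is taken up? Computed on the same geometries is a barrier of 0.6 kcal/mol in electronic energy above the separated molecules at PBE0-D3(BJ)/def2-SVP//B3LYP-D3(BJ)/def2-SVP in the gas phase. Set against B3LYP-D3(BJ)/def2-SVP, PBE0-D3(BJ)/def2-SVP//B3LYP-D3(BJ)/def2-SVP moves the barrier, counted from the separated molecules, by 0.8 kcal/mol, which counts as about the same, both in electronic energy in the gas phase. Its companion number is a reaction energy of -63.7 kcal/mol in electronic energy between the separate, relaxed molecules of the two sides at PBE0-D3(BJ)/def2-SVP//B3LYP-D3(BJ)/def2-SVP in the gas phase.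

How does the second level of that family treat the step? It returns a barrier of 3.2 kcal/mol in electronic energy above the separated molecules at PBE0-D3(BJ)/def2-TZVP//B3LYP-D3(BJ)/def2-SVP in the gas phase, and set against B3LYP-D3(BJ)/def2-SVP, PBE0-D3(BJ)/def2-TZVP//B3LYP-D3(BJ)/def2-SVP raises the barrier, counted from the separated molecules, by 1.7 kcal/mol, both in electronic energy in the gas phase. For the two sides it has a reaction energy of -59.2 kcal/mol in electronic energy between the separate, relaxed molecules of the two sides at PBE0-D3(BJ)/def2-TZVP//B3LYP-D3(BJ)/def2-SVP in the gas phase.

One level remains; what does it give for the step? The answer is a barrier of 5.2 kcal/mol in electronic energy above the separated molecules at ωB97M-V/def2-TZVP//B3LYP-D3(BJ)/def2-SVP in the gas phase, beside a reaction energy of -61.4 kcal/mol in electronic energy between the separate, relaxed molecules of the two sides at ωB97M-V/def2-TZVP//B3LYP-D3(BJ)/def2-SVP in the gas phase. Set against B3LYP-D3(BJ)/def2-SVP, ωB97M-V/def2-TZVP//B3LYP-D3(BJ)/def2-SVP raises the barrier, counted from the separated molecules, by 3.8 kcal/mol, both in electronic energy in the gas phase.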